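Which bonds have to be made, and which broken, on the way across `C[C:5](=[O:4])[CH:6]=[C:2]=[O:1].CC[C:10]#[CH:3]>>CC[c:10]1[o:4][c:5](C)[cH:6][c:2](=[O:1])[cH:3]1`? The step drawn here, read from left to right, is a [4+2] cycloaddition of an alpha-oxoketene with an alkyne to a 4H-pyran-4-one.

Two bonds have to be made: O4-C10 and C2-C3. None has to be broken outright; every other change is a change of bond order.

Which atoms does the first molecule bring? In `C[C:5](=[O:4])[CH:6]=[C:2]=[O:1]`, O4 is the ketone oxygen, doubly bonded to C5, and C5 also carries a methyl group. C5 is joined by a single bond to C6, a carbon bearing one hydrogen. C6 is doubly bonded to C2, the ketene carbon, and C2 is doubly bonded to O1. The four atoms O4, C5, C6 and C2 form a chain, and its two ends are the atoms that take up the new bonds.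

And the second molecule? `[CH:3]#[C:10]CC` is a terminal alkyne. Its triple bond joins C3, the end carbon with one hydrogen, to C10, the carbon with an ethyl group.

Which end of the alkyne goes to which end of the chain? The labels settle this as drawn: O4 bonds to C10, the ethyl-bearing carbon, and C2 bonds to C3, the hydrogen-bearing carbon.

What becomes of the bonds already there? O4-C5 drops to a single bond, C6-C2 drops to a single bond, and C5-C6 rises to a double bond. C10-C3, triple in the alkyne, is a double bond in the product.

What is new in `CC[c:10]1[cH:3][c:2](=[O:1])[cH:6][c:5](C)[o:4]1`? It has a six-membered ring of O4, C5, C6, C2, C3 and C10. O4 is now the ring oxygen between C5 and C10, and C2 is a ring carbon bearing O1 as a ketone oxygen.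

Geometries from B3LYP-D3(BJ)/def2-SVP; on them electronic energies in the gas phase, barriers from the separated molecules. This step's barrier is 20.9 kcal/mol at M06-2X/def2-TZVP and 20.1 kcal/mol at ωB97M-V/def2-TZVP: it moves by -0.8 kcal/mol. Of its class 127 steps are computed alike: for them that move has a median of -1.0 kcal/mol, and eight of ten lie between -1.6 kcal/mol and -0.3 kcal/mol: this step lies inside that span. What to allow for on a next step of this class computed alike: 0.7 kcal/mol around the barrier at M06-2X/def2-TZVP with the class's median added, as in eight of ten or more of these steps. On this step itself 20.9 kcal/mol with the median added gives 19.9 kcal/mol, 0.2 kcal/mol from the 20.1 kcal/mol at ωB97M-V/def2-TZVP: within that allowance; taken as it is, the barrier at M06-2X/def2-TZVP misses that at ωB97M-V/def2-TZVP by 0.8 kcal/mol; this step is one of the 127 steps counted.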